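Which bonds change in this step, and what sits at the reacting atoms?

Start from the structures of the step, `C[B:9](C)[O:6][CH:8]=[CH2:2].[CH2:7]=[O:5]>>C[B:9](C)[O:5][CH2:7][CH2:2][CH:8]=[O:6]`. B9 carries two methyl groups and O6, and O6 is bonded to C8, which bears one hydrogen and is doubly bonded to C2, a methylene end. C7 bears two hydrogens and is doubly bonded to O5.

As drawn, from left to right, this step is an aldol addition of a boron enolate to an aldehyde over a ring of six in which boron passes from the enolate's oxygen to the aldehyde's.

On the left, `[CH2:2]=[CH:8][O:6][B:9](C)C` is the boron enolate and `[CH2:7]=[O:5]` is the aldehyde, the simplest one, with hydrogen on both sides of its carbon C7. On the right stands one molecule, `C[B:9](C)[O:5][CH2:7][CH2:2][CH:8]=[O:6]`, with a chain of three carbons, C7, C2 and C8. O5 joins C7 to B9 at one end of the chain, and C8 with O6 is an aldehyde group at the other. The new bonds are C2-C7 and B9-O5, and O6-B9 is lost. C2-C8 drops to a single bond, O5-C7 drops to a single bond, and C8-O6 rises to a double bond.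

Reaction energies are differences between the separate, relaxed molecules of the two sides; the two levels differ in how the energy is computed, not in the structures: the geometries are those of B3LYP-D3(BJ)/def2-SVP; the comparison is of electronic energies in the gas phase.

For this step the calculation gives a reaction energy of -31.3 kcal/mol at M06-2X/def2-TZVP and of -31.8 kcal/mol at ωB97M-V/def2-TZVP; the shift is -0.5 kcal/mol.

In this class, with 54 steps counted, the median shift is -0.7 kcal/mol, with eight of ten between -1.0 kcal/mol and -0.2 kcal/mol; among those counted, this step lies inside that span.

Given a further step of the class, the class's rule gives that step's reaction energy at ωB97M-V/def2-TZVP as the one at M06-2X/def2-TZVP less 0.7 kcal/mol, usually to within 0.5 kcal/mol (how far that span reaches from its median); such a margin covers the move from one level to the other and says nothing of the error left at the second.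

Applied to this step, the rule turns -31.3 kcal/mol into -32.0 kcal/mol (less 0.7 kcal/mol); the calculation at ωB97M-V/def2-TZVP has -31.8 kcal/mol; the two values lie 0.2 kcal/mol apart, inside the margin.

How often such an estimate holds was counted on some computed cases of the class; for further cases it may hold less often.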